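`CO[C:2]1=[C:1](C=O)[CH2:4][N:5]=[N:7][CH2:3]1`

Start at C1, the ring carbon that carries the group that varies. In `CO[C:2]1=[C:1](C=O)[CH2:4][N:5]=[N:7][CH2:3]1` C1 bears the formyl group and is bonded to C4, a methylene carbon tied to N5. The other neighbour of C1 is C2, which bears a methoxy group and is bonded to C3, a second methylene carbon, tied to N7. All five reactants share this frame: a ring of six atoms holding a carbon-carbon double bond between C1 and C2 and a nitrogen-nitrogen double bond between N5 and N7.

What must happen for the ring to open? The formyl member stands for all five: `CO[C:2]1=[C:1](C=O)[CH2:4][N:5]=[N:7][CH2:3]1>>CO[C:2]([C:1](C=O)=[CH2:4])=[CH2:3].[N:5]#[N:7]`. Two carbon-nitrogen bonds break, C4-N5 and C3-N7, and no new connection between atoms forms. N7-N5 rises to a triple bond, and the nitrogen pair leaves as dinitrogen. C4-C1 rises to a double bond, C2-C3 rises to a double bond, and C1-C2 drops to a single bond. What stays behind is an open-chain diene, here `[CH2:4]=[C:1](C=O)[C:2](=[CH2:3])OC`. In it, C1 holds the varied group beside the terminal methylene C4, and C2 holds the methoxy group beside the terminal methylene C3.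

Where do the members differ, and how do they group? One thing changes: the group on C1. That group stands one bond from C4 and from C2, two bonds from N5 and from C3, and three bonds from N7. Three members attach it through carbon. The formyl member `CO[C:2]1=[C:1](C=O)[CH2:4][N:5]=[N:7][CH2:3]1` has a carbon with a double bond to oxygen on C1. The acetoxymethyl member `CO[C:2]1=[C:1](COC(C)=O)[CH2:4][N:5]=[N:7][CH2:3]1` has a methylene carbon there, and the trifluoromethyl member `CO[C:2]1=[C:1](C(F)(F)F)[CH2:4][N:5]=[N:7][CH2:3]1` has a carbon bearing three fluorine atoms. Two members attach it through a heteroatom: the chloro member `CO[C:2]1=[C:1](Cl)[CH2:4][N:5]=[N:7][CH2:3]1` through chlorine, the acetoxy member `CO[C:2]1=[C:1](OC(C)=O)[CH2:4][N:5]=[N:7][CH2:3]1` through oxygen. The acetoxy and acetoxymethyl members carry the same ester unit, joined to C1 directly in the one and through a methylene carbon in the other.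

How high is the climb to the transition state? Barriers are counted from the reactant at its lowest located minimum; unless something else is named they are given in electronic energy, in the gas phase, at ωB97M-V/def2-TZVP//B3LYP-D3(BJ)/def2-SVP. Of the groups attached through carbon, take two: the barrier in electronic energy above the reactant at its lowest located minimum at ωB97M-V/def2-TZVP//B3LYP-D3(BJ)/def2-SVP in the gas phase for the formyl member, 13.1 kcal/mol, is lower than that for the acetoxymethyl member, 14.2 kcal/mol. Now the pair attached through a heteroatom: the barrier in electronic energy above the reactant at its lowest located minimum at ωB97M-V/def2-TZVP//B3LYP-D3(BJ)/def2-SVP in the gas phase for the chloro member, 13.0 kcal/mol, and that for the acetoxy member, 13.7 kcal/mol, are about the same. The trifluoromethyl group remains, and for it the calculation has a barrier for the trifluoromethyl member of 12.1 kcal/mol in electronic energy above the reactant at its lowest located minimum at ωB97M-V/def2-TZVP//B3LYP-D3(BJ)/def2-SVP in the gas phase. The five barriers stretch over a range of 2.1 kcal/mol between the lowest and the highest value of the barrier in electronic energy above the reactant at its lowest located minimum at ωB97M-V/def2-TZVP//B3LYP-D3(BJ)/def2-SVP in the gas phase in the series.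

Next comes the place of the saddle point on the path. By bond order is meant the Wiberg bond order in the IAO basis, at B3LYP-D3(BJ)/def2-SVP. How far has the ring gone towards opening at that point? The transition state is early in all five members. The two breaking bonds have made 38% of their change in bond order on average at the transition state of the formyl member, and the two breaking bonds have made 38% of their change in bond order on average at the transition state of the acetoxymethyl member. The two breaking bonds have made 37% of their change in bond order on average at the transition state of the trifluoromethyl member. In the pair attached through a heteroatom, the two breaking bonds have made 38% of their change in bond order on average at the transition state of the chloro member, and the two breaking bonds have made 35% of their change in bond order on average at the transition state of the acetoxy member.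

Those are averages over two bonds, and the two ends of the ring are different. C4 and C3 are both methylene carbons bonded to nitrogen, yet C4 has the varied group on its neighbour and C3 has the methoxy group on its neighbour. What are the two breaking bonds like at the saddle point of each member? Among the groups attached through carbon, C4-N5 at the transition state of the formyl member, 1.67 Å, is shorter than C3-N7, 2.02 Å, and C4-N5 at the transition state of the acetoxymethyl member, 1.78 Å, is shorter than C3-N7, 1.88 Å. C4-N5 at the transition state of the trifluoromethyl member, 1.73 Å, is shorter than C3-N7, 1.91 Å. For the pair attached through a heteroatom, C4-N5 at the transition state of the chloro member, 1.77 Å, is shorter than C3-N7, 1.87 Å, and C3-N7 at the transition state of the acetoxy member, 1.84 Å, is longer than C4-N5, 1.76 Å. C3-N7 and C4-N5 are about equally far along at the transition state of the acetoxy member.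

How evenly do the bonds change in each member? The calculation assigns a synchronicity of 0.73 at the transition state of the formyl member and a synchronicity of 0.87 at the transition state of the trifluoromethyl member. The other members show a synchronicity of 0.92 at the transition state of the chloro member, a synchronicity of 0.93 at the transition state of the acetoxy member and a synchronicity of 0.93 at the transition state of the acetoxymethyl member.

The remaining quantity belongs to the two ends of the step: the ring on one side, the diene and dinitrogen on the other. Now the reaction energies. In rising order of the reaction energy in electronic energy between the separate, relaxed molecules of the two sides at ωB97M-V/def2-TZVP//B3LYP-D3(BJ)/def2-SVP in the gas phase: the chloro member, -41.5 kcal/mol, and the trifluoromethyl member, -40.5 kcal/mol, about the same; the acetoxy member, -39.4 kcal/mol, and the acetoxymethyl member, -38.6 kcal/mol, about the same; the formyl member, -37.3 kcal/mol.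

Does the reaction energy go along with the barrier here?

Among the five members, in three of the four pairs that differ in both, the lower barrier in electronic energy above the reactant at its lowest located minimum at ωB97M-V/def2-TZVP//B3LYP-D3(BJ)/def2-SVP in the gas phase goes with the lower reaction energy between the separate, relaxed molecules of the two sides, in the other one with the higher.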